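The bonds to be made and broken are named by the atom labels in the reaction `O[c:2]1[nH][n:1][cH:9][cH:4]1>>O[C@:2]12N[N:1]1[CH:9]=[CH:4]2`. The steps classed with this one are steps that start from one molecule, taken from two public data sets and computed anew; they share one pattern of bonds with it: a carbon-nitrogen bond forms, an aromatic carbon-carbon bond becomes a double bond, an aromatic carbon-carbon bond becomes a single bond, two aromatic carbon-nitrogen bonds become single bonds and an aromatic nitrogen-nitrogen bond becomes a single bond. In the steps of one class the same bonds change and the same ones share an atom; the members have at most 10 non-hydrogen atoms. The reactant is a pyrazole: a five-membered aromatic ring of three carbons and two adjacent nitrogens. C2 carries the hydroxyl group and is bonded to C4 and to the ring nitrogen that bears a hydrogen. That nitrogen is bonded to N1, which has no hydrogen and is bonded to C9. C9 and C4 each carry one hydrogen and are bonded to each other. The one new bond is C2-N1, between two ring atoms that share the nitrogen bearing hydrogen as a neighbour. C2-C4 drops to a single bond, C9-N1 drops to a single bond, and C4-C9 rises to a double bond. The product is a bicycle of a three-membered ring and a four-membered ring that share C2-N1: the three-membered ring holds C2, N1 and the nitrogen bearing hydrogen, and the four-membered ring holds C2, C4, C9 and N1. C2 now bears the hydroxyl group, both nitrogens and C4, and N1 is bonded to C2, C9 and the other nitrogen. Both barriers count from the minimum at the reactant end of the path, at B3LYP-D3(BJ)/def2-SVP, with geometries and harmonic frequencies of that level, as an ideal gas at 298.15 K and 1 atm; in this class one molecule passes through the saddle point. To the electronic barrier are added the changes in zero-point energy and thermal enthalpy and the entropy term, which is minus the temperature times the change in entropy. This step's barrier is 97.0 kcal/mol in electronic energy and 94.5 kcal/mol in free energy: a correction of -2.5 kcal/mol. Over 54 counted steps of the class: a median correction of -2.9 kcal/mol, -3.5 kcal/mol to -1.8 kcal/mol for four in five; this step's correction lies inside that range. With only the electronic barrier of a further step in hand: take off 2.9 kcal/mol, keep 1.1 kcal/mol as margin; at least four of five counted steps lay inside. The rule's answer for this step is 94.1 kcal/mol, the calculated barrier 94.5 kcal/mol; they part by 0.4 kcal/mol: inside the margin.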